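The reactant `CS[C:7](=[S:9])[O:1][C@H:3](C=O)[CH2:5]C(F)(F)F` places O1 and an aldehyde group on C3, and its neighbour C5 bears a trifluoromethyl group and H5. C7 carries O1, a methylthio group and the thione sulfur S9. The step is drawn as `CS[C:7](=[S:9])[O:1][C@H:3](C=O)[CH2:5]C(F)(F)F>>CS[C:7]([SH:9])=[O:1].O=C/[CH:3]=[CH:5]/C(F)(F)F`.

As drawn, from left to right, this step is a Chugaev elimination.

The H5-S9 bond forms, and the H5-C5 and C3-O1 bonds break. C5-C3 rises to a double bond, O1-C7 rises to a double bond, and C7-S9 drops to a single bond, giving `CSC(=O)S` and `O=C/C=C/C(F)(F)F`. The reacting atoms form a ring of six atoms at the transition state, where the aldehyde carbonyl group is s-cis to the forming C5-C3 double bond.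

From the structures, positive character would be expected at C3 and negative character at C5. The forecaster reasoned that the aldehyde should disfavour that positive character and raise the barrier. It reasoned that the trifluoromethyl group should acidify H5 and compensate only somewhat. The s-cis arrangement was thought to add slightly to the barrier. For the overall energy, the forecaster argued that the bonds lost would be repaid by the new carbonyl bond, the sulfur-hydrogen bond and a conjugated double bond. The forecaster concluded that the elimination should be close to thermoneutral and slightly uphill.

For the energies that come next, unless something else is named, barriers are counted from the reactant at its lowest located minimum and given in electronic energy, in the gas phase, at ωB97M-V/def2-TZVP//B3LYP-D3(BJ)/def2-SVP. The calculation gives a barrier of 45.8 kcal/mol in electronic energy above the reactant at its lowest located minimum at ωB97M-V/def2-TZVP//B3LYP-D3(BJ)/def2-SVP in the gas phase.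

The blind forecast of 38.0 kcal/mol for the barrier in electronic energy above the reactant at its lowest located minimum at ωB97M-V/def2-TZVP//B3LYP-D3(BJ)/def2-SVP in the gas phase lies 7.8 kcal/mol under the calculated value.

The path itself starts from a minimum of its own, and that zero yields a barrier of 42.8 kcal/mol in electronic energy above the minimum at the reactant end of the path at ωB97M-V/def2-TZVP//B3LYP-D3(BJ)/def2-SVP in the gas phase.

The same geometries serve for other levels, and the first of them gives a barrier of 38.9 kcal/mol in electronic energy above the reactant at its lowest located minimum at B3LYP-D3(BJ)/def2-SVP in the gas phase. Next comes a barrier of 39.0 kcal/mol in electronic energy above the reactant at its lowest located minimum at B3LYP-D3(BJ)/6-31G(d)//B3LYP-D3(BJ)/def2-SVP in the gas phase. Going from B3LYP-D3(BJ)/def2-SVP to B3LYP-D3(BJ)/6-31G(d)//B3LYP-D3(BJ)/def2-SVP, in electronic energy in the gas phase, moves the barrier, counted from the reactant at its lowest located minimum, by 0.1 kcal/mol: the two values count as about the same. Another level gives a barrier of 36.4 kcal/mol in electronic energy above the reactant at its lowest located minimum at B3LYP-D3(BJ)/def2-TZVP//B3LYP-D3(BJ)/def2-SVP in the gas phase. Going from B3LYP-D3(BJ)/def2-SVP to B3LYP-D3(BJ)/def2-TZVP//B3LYP-D3(BJ)/def2-SVP, in electronic energy in the gas phase, lowers the barrier, counted from the reactant at its lowest located minimum, by 2.5 kcal/mol.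

Continuum models of two solvents come last, each in two forms. At B3LYP-D3(BJ)/def2-SVP, in electronic energy, a conductor-like polarizable continuum model of toluene in place of the gas phase moves the barrier, counted from the reactant at its lowest located minimum, by 0.4 kcal/mol: the two values count as about the same. At B3LYP-D3(BJ)/def2-SVP, in electronic energy, the SMD (solvation model based on density) continuum model of toluene in place of the gas phase moves the barrier, counted from the reactant at its lowest located minimum, by 0.3 kcal/mol: the two values count as about the same. At B3LYP-D3(BJ)/def2-SVP, in electronic energy, a conductor-like polarizable continuum model of acetonitrile in place of the gas phase moves the barrier, counted from the reactant at its lowest located minimum, by 0.8 kcal/mol: the two values count as about the same. At B3LYP-D3(BJ)/def2-SVP, in electronic energy, the SMD (solvation model based on density) continuum model of acetonitrile in place of the gas phase moves the barrier, counted from the reactant at its lowest located minimum, by 0.8 kcal/mol: the two values count as about the same.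

The step ends with a reaction energy of 4.3 kcal/mol in electronic energy between the minima at the two ends of the path at ωB97M-V/def2-TZVP//B3LYP-D3(BJ)/def2-SVP in the gas phase. Another level reports a reaction energy of 2.6 kcal/mol in electronic energy between the minima at the two ends of the path at B3LYP-D3(BJ)/def2-SVP in the gas phase. Full separation brings a reaction energy of 12.4 kcal/mol in electronic energy between the separate, relaxed molecules of the two sides at ωB97M-V/def2-TZVP//B3LYP-D3(BJ)/def2-SVP in the gas phase.

The blind forecast of 3.0 kcal/mol for the reaction energy in electronic energy between the separate, relaxed molecules of the two sides at ωB97M-V/def2-TZVP//B3LYP-D3(BJ)/def2-SVP in the gas phase lies 9.4 kcal/mol under the calculated value.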